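In the diene `COC/[CH:8]=[CH:5]/[CH:3]=[CH2:9]` the methoxymethyl group sits on C8, one terminus of the conjugated chain, while the other terminus, C9, is an unsubstituted methylene end. In the alkene `O=[N+]([O-])[CH:2]=[CH2:7]` the nitro group sits on C2, and C7 is a plain methylene carbon. The product `COC[C@@H:8]1[CH:5]=[CH:3][CH2:9][C@@H:2]([N+](=O)[O-])[CH2:7]1` is a cyclohexene. Two new bonds are needed to reach it: C9-C2 forms and C8-C7 forms, so the carbon bearing the nitro group is joined to the unsubstituted end of the diene, and the carbon bearing the methoxymethyl group is joined to C7. Along with this, C9-C3 drops to a single bond, C5-C8 drops to a single bond, C2-C7 drops to a single bond, and C3-C5 rises to a double bond. At the saddle point the reacting atoms form a ring of six atoms, in the exo arrangement. The saddle point and the minima on both sides were optimised at B3LYP-D3(BJ)/def2-SVP in the gas phase; every other level enters as a single point on those geometries. How high is the barrier, and how does the number differ from one level to another? For the energies a convention is needed: barriers are counted from the separated molecules; unless something else is named they are given in electronic energy, in the gas phase, at B3LYP-D3(BJ)/def2-SVP. The shifts come before the barriers themselves, starting with the levels that share the name of the geometry's own. In the calculation, going from B3LYP-D3(BJ)/def2-SVP to B3LYP-D3(BJ)/6-31G(d)//B3LYP-D3(BJ)/def2-SVP, in electronic energy in the gas phase, moves the barrier, counted from the separated molecules, by 0.6 kcal/mol, which counts as about the same. With the triple-zeta set, going from B3LYP-D3(BJ)/def2-SVP to B3LYP-D3(BJ)/def2-TZVP//B3LYP-D3(BJ)/def2-SVP, in electronic energy in the gas phase, raises the barrier, counted from the separated molecules, by 4.2 kcal/mol. Next come the two levels with the same range-separated name. Here going from B3LYP-D3(BJ)/def2-SVP to ωB97X-D/6-311+G(d,p)//B3LYP-D3(BJ)/def2-SVP, in electronic energy in the gas phase, raises the barrier, counted from the separated molecules, by 6.1 kcal/mol. Likewise, going from B3LYP-D3(BJ)/def2-SVP to ωB97X-D/def2-TZVP//B3LYP-D3(BJ)/def2-SVP, in electronic energy in the gas phase, raises the barrier, counted from the separated molecules, by 8.1 kcal/mol. For the remaining level, going from B3LYP-D3(BJ)/def2-SVP to ωB97M-V/def2-TZVP//B3LYP-D3(BJ)/def2-SVP, in electronic energy in the gas phase, raises the barrier, counted from the separated molecules, by 7.2 kcal/mol. What, then, are the barriers? The single points yield a 6.5 kcal/mol barrier in electronic energy above the separated molecules at B3LYP-D3(BJ)/6-31G(d)//B3LYP-D3(BJ)/def2-SVP in the gas phase. The next level has an 11.3 kcal/mol barrier in electronic energy above the separated molecules at B3LYP-D3(BJ)/def2-TZVP//B3LYP-D3(BJ)/def2-SVP in the gas phase. Then comes a 13.2 kcal/mol barrier in electronic energy above the separated molecules at ωB97X-D/6-311+G(d,p)//B3LYP-D3(BJ)/def2-SVP in the gas phase. It is accompanied by a 15.2 kcal/mol barrier in electronic energy above the separated molecules at ωB97X-D/def2-TZVP//B3LYP-D3(BJ)/def2-SVP in the gas phase. The series of barriers ends with a 14.3 kcal/mol barrier in electronic energy above the separated molecules at ωB97M-V/def2-TZVP//B3LYP-D3(BJ)/def2-SVP in the gas phase.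

What does ring closure release? The geometry's own level has a reaction energy in electronic energy between the separate, relaxed molecules of the two sides at B3LYP-D3(BJ)/def2-SVP in the gas phase that comes to -51.0 kcal/mol. Among the single points stands a reaction energy in electronic energy between the separate, relaxed molecules of the two sides at B3LYP-D3(BJ)/def2-TZVP//B3LYP-D3(BJ)/def2-SVP in the gas phase that comes to -42.4 kcal/mol. The computed set also holds a reaction energy in electronic energy between the separate, relaxed molecules of the two sides at ωB97M-V/def2-TZVP//B3LYP-D3(BJ)/def2-SVP in the gas phase that comes to -51.3 kcal/mol.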